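`C[SiH:7](C)[CH2:6][CH:9]=[O:3]>>C[SiH:7](C)[O:3][CH:9]=[CH2:6]`

`C[Si](C)(C)[C:9]([CH2:6][SiH:7](C)C)=[O:3]>>C[Si](C)(C)[C:9](=[CH2:6])[O:3][SiH:7](C)C`

The pair shown is made of two reactions of a single class: from left to right as drawn, a 1,3-shift of a silyl group from carbon to oxygen each time.

Single change between the two: the group on C9, a hydrogen in the hydrogen member, a trimethylsilyl group in the trimethylsilyl member. Left-hand side of each reaction: one open-chain molecule, with a dimethylsilyl group (Si7, its two methyls and its own hydrogen) bonded to the methylene carbon C6, and C6 bonded to the carbonyl carbon C9, which has its double bond to O3. The hydrogen member starts from an aldehyde, the trimethylsilyl member from an acylsilane. Right-hand side of each: again one molecule, a silyl enol ether, with Si7 on O3, O3 on C9, and C6 as a methylene end. Bond changes, the same in both members: Si7-O3 is the new bond, and Si7-C6 is lost. As drawn, C6-C9 rises to a double bond and C9-O3 drops to a single bond. Position of the changed group, on both sides: directly on C9, an atom of both those bonds. C9 is one atom away from Si7 each time, through C6 on the left-hand side and through O3 on the right-hand side.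

Which member has the lower, that is the more negative, reaction energy is said only for differences above 1.0 kcal/mol; a reaction energy is, for both members, the difference between the reactant and the product, each at its lowest located minimum, left-hand side subtracted from right-hand side; the four numbers rest on the structures optimised in the gas phase; the level B3LYP-D3(BJ)/def2-SVP and electronic energy are common to the four reaction energies.

The reaction energies in the gas phase are -9.5 kcal/mol (the hydrogen member) and -11.3 kcal/mol (the trimethylsilyl member), so that the trimethylsilyl member lies 1.8 kcal/mol lower.

In a conductor-like polarizable continuum model of acetonitrile the hydrogen member shows a reaction energy of -7.6 kcal/mol, the trimethylsilyl member one of -9.1 kcal/mol; the two differ by 1.5 kcal/mol, with the trimethylsilyl member the lower.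

Run the trimethylsilyl member's reaction forwards and the hydrogen member's backwards, on paper: the energy of that exchange is the trimethylsilyl member's reaction energy less the hydrogen member's.

The shifts from the gas phase to the conductor-like model of acetonitrile are +1.9 kcal/mol (the hydrogen member) and +2.2 kcal/mol (the trimethylsilyl member); with its sign, the difference is -1.8 kcal/mol before and -1.5 kcal/mol after the change, 0.3 kcal/mol apart.

For this class the count runs over 196 pairs, which draw on 185 reactions: a pair's difference changes by a median of 0.4 kcal/mol, against 1.9 kcal/mol for a reaction energy alone, both as sizes; in eight pairs out of ten the change is 0.7 kcal/mol or less; of 145 pairs with a lower member in the gas phase, that member is still the lower in the conductor-like model of acetonitrile in 135, the other one in none, and the call is too close in 10; this pair was itself counted.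

Given a further pair from this class, no correction is applied: the difference in the gas phase is taken over in the conductor-like model of acetonitrile, and eight times out of ten that misses by 0.7 kcal/mol or less; of the 145 ranked pairs the ranking survives in 135; one reaction energy alone shifts by 1.9 kcal/mol in the median, at least double the 0.4 kcal/mol of a difference; the 0.7 kcal/mol reflects how the differences scatter, not how accurate the continuum model is.

This pair: a change of 0.3 kcal/mol in the difference, within the 0.7 kcal/mol that covers eight pairs in ten; the ranking is the same both times: the trimethylsilyl member lies lower in the gas phase and in the conductor-like model of acetonitrile.

How often such an estimate holds was counted on some computed cases of the class; for further cases it may hold less often.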